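On seeing the structures, the forecaster thought of a cycloaddition in which both new carbon-carbon bonds would be made through one transition state. The drawn reaction is `C/[N+:5]([CH2-:7])=[CH:6]\c1ccccc1.FC(F)(F)[C:8]#[CH:2]>>C[N:5]1[CH2:7][C:8](C(F)(F)F)=[CH:2][C@H:6]1c1ccccc1`. One reactant carries a formal positive charge on N5 and a formal negative charge on the methylene carbon C7, with a phenyl group on C6 and a methyl group on N5. The other reactant is a terminal alkyne with a trifluoromethyl group on C8 and a hydrogen on C2. C6-C2 forms and C7-C8 forms, so a five-membered ring containing N5 closes in the product. For the names used below, partner A is `[CH2-:7]/[N+:5](C)=[CH:6]/c1ccccc1`, which bears N5, C6 and C7, and partner B is `[CH:2]#[C:8]C(F)(F)F`, which bears C2 and C8.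

The forecaster reasoned that the dipole would be very rich in electrons, since its nitrogen carries only a methyl group. It reasoned that the phenyl group on C6 would spread charge and would withdraw hardly any. The forecaster judged that the trifluoromethyl group would pull density out of the triple bond, and that C2 would be the more electrophilic end. From this pairing it expected a low barrier and a reactant-like transition state, with both forming bonds expected to be still long. The forecaster argued that the large release of energy expected for the ring closure would push the transition state the same way. On the two lengths, the forecaster thought that the contact of C7 with the trifluoromethyl-bearing C8 would stay the looser one. It expected the contact of C6 with the small terminal carbon C2 to be the easier and better matched one, so that C6-C2 should be the shorter of the two.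

The geometry of the saddle point comes first, where the reacting atoms form a ring of five. For the bond at the phenyl-bearing carbon, the optimised structure has C6-C2 measuring 2.65 Å at the transition state, against C6-C2 measuring 1.51 Å at the product end of the path. On this distance, the blind forecast of 2.30 Å for C6-C2 at the transition state is 0.35 Å shorter than the calculated value. The bond at the methylene end appears with C7-C8 measuring 2.61 Å, and it ends as C7-C8 measuring 1.51 Å at the product end of the path. The blind forecast of 2.42 Å for C7-C8 at the transition state is 0.19 Å shorter than the calculated value. Set side by side, C7-C8 at the transition state, 2.61 Å, is shorter than C6-C2, 2.65 Å.

How far the bonding has changed at these distances is a matter of bond orders; here charges are IAO charges and bond orders are Wiberg bond orders in the IAO basis, at B3LYP-D3(BJ)/def2-SVP. Between the two contacts, the bond order of C6-C2 at the transition state, 0.13, and that of C7-C8, 0.13, are about the same. The triple bond of partner B retains a C2-C8 bond order of 2.71 at the transition state, and within partner A the calculation finds a C6-N5 bond order of 1.31 and a C7-N5 bond order of 1.38. In terms of progress, on average the two forming bonds stand at 8% of their change in bond order, and the analysis assigns a synchronicity of 0.98 at the transition state. As to the position of the saddle point along the path, the blind forecast that the transition state would be early holds: this is an early transition state.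

The frontier orbitals and the flow of charge can be stated next. For the two possible pairings, the gap from the HOMO of partner A to the LUMO of partner B at B3LYP-D3(BJ)/def2-SVP, 4.0 eV, is smaller than the gap from the HOMO of partner B to the LUMO of partner A at B3LYP-D3(BJ)/def2-SVP, 7.8 eV. In the charge analysis, partner A has given up 0.14 e of charge at the transition state.

The energies remain. The convention is as follows: unless something else is named, an energy here is an electronic energy with zero-point energy at ωB97M-V/def2-TZVP on geometries from B3LYP-D3(BJ)/def2-SVP in the gas phase, and a barrier is counted from the separated molecules. The step as a whole has a -92.5 kcal/mol reaction energy in electronic energy with zero-point energy between the separate, relaxed molecules of the two sides at ωB97M-V/def2-TZVP//B3LYP-D3(BJ)/def2-SVP in the gas phase. A decomposition is available at the level of the geometry only: the 2.0 kcal/mol of electronic energy to distort partner A, the 2.8 kcal/mol of electronic energy to distort partner B and the electronic interaction energy of -13.9 kcal/mol between them add up to the barrier of -9.1 kcal/mol in electronic energy above the separated molecules at B3LYP-D3(BJ)/def2-SVP in the gas phase. It refers to the separated partners as its zero, as does the last figure. With the single-point energy and the zero-point correction, the saddle point corresponds to a -6.3 kcal/mol barrier in electronic energy with zero-point energy above the separated molecules at ωB97M-V/def2-TZVP//B3LYP-D3(BJ)/def2-SVP in the gas phase. Regarding this quantity, the blind forecast of 6.0 kcal/mol for the barrier in electronic energy with zero-point energy above the separated molecules at ωB97M-V/def2-TZVP//B3LYP-D3(BJ)/def2-SVP in the gas phase lies 12.3 kcal/mol over the calculated value.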